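Question: for the step `C=C(C)[C:2](C)([OH:1])[O:8][CH2:5]C>>C=C(C)[C:2](C)=[O:8].C[CH2:5][OH:1]`, what is the barrier in two kinds of calculation, and where does this step stand among the steps of its class?

The new bond C5-O1 has to form, C5-O8 and O1-C2 have to break, and C2-O8 rises to a double bond. The steps of its class are taken from two public data sets and computed anew: those in which the same pattern of bonds between the same elements forms, breaks and changes in order.

The reactant, `C=C(C)[C:2](C)([OH:1])[O:8][CH2:5]C`, is a single neutral molecule, a hemiketal. Its central carbon is C2, which bears four groups: the hydroxyl oxygen O1, the ether oxygen O8, a methyl group and an isopropenyl group. C2 carries no hydrogen. O1 is bonded to C2 and to one hydrogen. O8 links C2 to C5, and C5 is the methylene end of an ethyl group, with two hydrogens and a methyl group on it. The isopropenyl group holds the one carbon-carbon double bond of the reactant, and that double bond stands on both sides of the drawn reaction. The ethyl group changes its oxygen partner, from O8 to O1, and it is attached through C5 on both sides. At the saddle point the reacting atoms C5, O1, C2 and O8 form a ring of four atoms. Two molecules stand on the product side: the ketone `C=C(C)[C:2](C)=[O:8]`, in which C2 now bears O8 as its carbonyl oxygen, and ethanol, `C[CH2:5][OH:1]`, in which O1 now bears the ethyl group and keeps its hydrogen.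

Gas phase, electronic energies, barriers from the minimum at the reactant end of the path; the geometries come from B3LYP-D3(BJ)/def2-SVP. This step's barrier is 82.1 kcal/mol at M06-2X/def2-TZVP and 76.8 kcal/mol at ωB97M-V/def2-TZVP: it moves by -5.3 kcal/mol. The 112 steps of its class computed alike show -3.6 kcal/mol in the median for that change, eight of ten between -5.0 kcal/mol and -2.8 kcal/mol: this step lies under the lower end of that span. For a next step of this class computed alike: add the class's median to the barrier at M06-2X/def2-TZVP and allow for 1.4 kcal/mol: in eight of ten or more of these steps the sum lay that near the barrier at ωB97M-V/def2-TZVP. This step's own sum, 78.5 kcal/mol, misses its barrier at ωB97M-V/def2-TZVP by 1.7 kcal/mol: more than the allowance; taken as it is, the barrier at M06-2X/def2-TZVP misses that at ωB97M-V/def2-TZVP by 5.3 kcal/mol; this step is one of the 112 steps counted.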